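`CC(C)[C:4]#[N+:7][O-:2].Cl[CH:3]=[CH2:8]`

The forecaster thought first of the isopropyl group on C4 in `CC(C)[C:4]#[N+:7][O-:2].Cl[CH:3]=[CH2:8]>>CC(C)[C:4]1=[N:7][O:2][C@@H:3](Cl)[CH2:8]1`: it should make the reaction a little harder than an unsubstituted nitrile oxide would. The step drawn here, read from left to right, is a 1,3-dipolar cycloaddition of a nitrile oxide to an alkene. Partner A is `CC(C)[C:4]#[N+:7][O-:2]`, which bears O2, C4 and N7, and partner B is `[CH2:8]=[CH:3]Cl`, which bears C3 and C8. Reading the drawing adds what can be known without any energy. C4 carries the isopropyl group, C3 carries the chlorine, and C8 is a methylene end. C4-C8 and O2-C3 are the new bonds, and the ring that closes holds C4, N7, O2, C3 and C8.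

The forecaster reasoned that the chlorine on C3 would move the frontier orbitals of partner B only slightly. It inferred a single estimate of the barrier above the complex from the two groups. The forecaster expected an early transition state, with both forming bonds still long. It reasoned that the energy released would keep the geometry close to the reactants. It guessed one length for C4-C8 and another for O2-C3.

Each of these needs checking against a number, and the height of the climb comes first. What must be fixed before any height means anything is the convention: energies are given in electronic energy at ωB97M-V/def2-TZVP//B3LYP-D3(BJ)/def2-SVP in the gas phase and a barrier is counted from the complex of the two partners, unless something else is named. Does the height depend on the method? With the saddle point and the minima on both sides kept as optimised at B3LYP-D3(BJ)/def2-SVP, the barrier in electronic energy above the complex of the two partners in the gas phase comes to 16.0 kcal/mol at B3LYP-D3(BJ)/def2-SVP, 17.9 kcal/mol at M06-2X/6-31G(d), 20.4 kcal/mol at M06-2X/def2-TZVP, 15.4 kcal/mol at PBE0-D3(BJ)/def2-SVP and 18.3 kcal/mol at ωB97M-V/def2-TZVP. The blind forecast of 13.0 kcal/mol for the barrier in electronic energy above the complex of the two partners at ωB97M-V/def2-TZVP//B3LYP-D3(BJ)/def2-SVP in the gas phase came out 5.3 kcal/mol too low.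

What does the climb pay for? The shape of each molecule has to give way, and partner A demands 17.9 kcal/mol of electronic energy to distort partner A into its transition-state shape at B3LYP-D3(BJ)/def2-SVP in the gas phase. Partner B demands 4.3 kcal/mol of electronic energy to distort partner B into its transition-state shape at B3LYP-D3(BJ)/def2-SVP in the gas phase. Set against these is an electronic interaction energy of -13.1 kcal/mol between the two distorted partners at the transition state at B3LYP-D3(BJ)/def2-SVP in the gas phase. Where does the path end, once the ring stands? The ring is reached with a reaction energy that comes to -48.2 kcal/mol between the minima at the two ends of the path, in electronic energy at ωB97M-V/def2-TZVP//B3LYP-D3(BJ)/def2-SVP in the gas phase. How many stages lie between the two ends? The path runs in one stage. Could a continuum of solvent alter the height? At B3LYP-D3(BJ)/def2-SVP, in electronic energy, a conductor-like polarizable continuum model of acetonitrile in place of the gas phase raises the barrier, counted from the separated molecules, by 1.1 kcal/mol.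

Next comes the geometry, and the question is how close the reacting atoms stand at the saddle point. On the carbon side stand C4-C8 measuring 1.51 Å at the product end of the path and C4-C8 measuring 2.15 Å at the transition state. The forecast of 2.15 Å for C4-C8 came out exactly right, which counts as a hit. The carbon-oxygen bond gives O2-C3 measuring 1.39 Å at the product end of the path, with O2-C3 measuring 2.39 Å at the transition state. The forecast of 2.40 Å for O2-C3 came out 0.01 Å too long, which counts as a hit.

Lengths leave one question open, and answering it takes a further measure: by bond order is meant the Wiberg bond order in the IAO basis, by charge the IAO charge, at B3LYP-D3(BJ)/def2-SVP. Has charge crossed between the partners at the saddle point? Partner A and partner B stand at a net charge of -0.01 e on partner A at the transition state and a net charge of 0.01 e on partner B at the transition state. The forming bonds show C4-C8 with a bond order of 0.33 at the transition state and O2-C3 with a bond order of 0.21. The bonds already present show C4-N7 with a bond order of 2.10, C8-C3 with a bond order of 1.63 and N7-O2 with a bond order of 1.40. How far along the change does that place each forming bond? C4-C8 stands at 33% of its change in bond order, and O2-C3 stands at 20% of its change in bond order. On average the two forming bonds stand at 26% of their change in bond order. The blind forecast that the transition state would be early holds: the saddle point is early.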